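`O=C(C(F)(F)F)[C@:8]1(C(F)(F)F)[CH2:7][C:5](=O)[O:9]1`

Two bonds have to break, C7-C5 and C8-O9, and two pairs of atoms already joined, C7-C8 and O9-C5, have to end up doubly bonded: `O=C(C(F)(F)F)[C@:8]1(C(F)(F)F)[CH2:7][C:5](=O)[O:9]1>>O=[C:5]=[O:9].O=C(C(F)(F)F)[C:8](C(F)(F)F)=[CH2:7]`. As drawn, from left to right, this step is a loss of carbon dioxide from a beta-lactone ([2+2] cycloreversion to an alkene). The reactant is a four-membered lactone ring built from C5, O9, C8 and C7. C5 is the carbonyl carbon of the ring: it carries an exocyclic oxygen by a double bond and is singly bonded to O9 and to C7. O9 is the ring oxygen and links C5 to C8. C7 is a methylene group between C5 and C8, with two hydrogens and no other substituent. C8 bears no hydrogen: besides O9 and C7 it carries a trifluoromethyl group and a ketone carbonyl that ends in a second trifluoromethyl group. These four different substituents make C8 a stereocentre, drawn with a defined configuration. The two bonds that break lie opposite each other in the ring: C7-C5 and C8-O9 share no atom. The ketone carbonyl and both trifluoromethyl groups stand outside the ring, and no bond of theirs changes as drawn. Breaking the two ring bonds gives two separate molecules. O9-C5 rises to a double bond, which leaves C5 with two doubly bound oxygens in carbon dioxide. C7-C8 rises to a double bond, which makes C7 the methylene end of an alkene and leaves C8 bearing the trifluoromethyl group and the ketone carbonyl, no longer a stereocentre. Barriers from the reactant at its lowest located minimum, in electronic energy, in the gas phase, on geometries optimised at B3LYP-D3(BJ)/def2-SVP. 42.7 kcal/mol at B3LYP-D3(BJ)/def2-SVP, 49.2 kcal/mol at ωB97M-V/def2-TZVP: this step's barrier moves by +6.5 kcal/mol between the two. That move has a median of +6.4 kcal/mol in its class (166 steps computed alike) and runs from +4.3 kcal/mol to +8.0 kcal/mol in eight of ten: this step lies inside that span. Add the class's median to a barrier at B3LYP-D3(BJ)/def2-SVP: in eight of ten or more of these steps the sum lay within 2.1 kcal/mol of the barrier at ωB97M-V/def2-TZVP; on a next step of the class allow for as much. For this step the sum is 49.1 kcal/mol and the barrier at ωB97M-V/def2-TZVP 49.2 kcal/mol: 0.1 kcal/mol apart, within the allowance.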